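`CC[c:4]1[n:8][n:3](C)[c:9](=O)[o:2]1`

Student: Which bonds change when this ring comes apart, and what stands on each side of the step?

Tutor: An ethyl group sits on C4, a methyl group sits on N3, and a carbonyl oxygen sits on C9, next to both N3 and O2; the step as drawn is `CC[c:4]1[n:8][n:3](C)[c:9](=O)[o:2]1>>CC[C:4]#[N+:8][N-:3]C.O=[C:9]=[O:2]`. As drawn, from left to right, this step is a loss of carbon dioxide from a 1,3,4-oxadiazol-2(3H)-one to a nitrile imine. The reactant, `CC[c:4]1[n:8][n:3](C)[c:9](=O)[o:2]1`, is a five-membered ring that runs C4, N8, N3, C9, O2 and back to C4. Two ring bonds break, C4-O2 and N3-C9, and two molecules result. No new bond joins two atoms that were apart in the reactant. One product, `CC[C:4]#[N+:8][N-:3]C`, is the nitrile imine, an open chain of C4, N8 and N3. Its C4-N8 bond is drawn as a triple bond, N8 bears a formal positive charge and N3 a formal negative charge. The other product, `O=[C:9]=[O:2]`, is carbon dioxide: C9 with O2 on one side and the former carbonyl oxygen on the other, each drawn with a double bond.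

Both levels are run on one set of geometries, from B3LYP-D3(BJ)/def2-SVP; by reaction energy is meant the difference between the separate, relaxed molecules of the two sides; electronic energies in the gas phase are used throughout. For this step the calculation gives a reaction energy of 50.0 kcal/mol at B3LYP-D3(BJ)/def2-SVP and of 42.7 kcal/mol at B3LYP-D3(BJ)/def2-TZVP, a shift of -7.3 kcal/mol. Among the 111 steps counted for this class, the shift has its median at -7.5 kcal/mol; -7.9 kcal/mol to -6.9 kcal/mol holds eight of ten; this step is among those counted and lies inside that span. With a further step of this class in hand, take 7.5 kcal/mol off the value at B3LYP-D3(BJ)/def2-SVP, and the result estimates its reaction energy at B3LYP-D3(BJ)/def2-TZVP, with a margin of 0.6 kcal/mol, as far as that span reaches from the median; the margin tells how well the one level can stand in for the other in this class, not how accurate either is. This step by the rule: 50.0 kcal/mol less 7.5 kcal/mol comes to 42.5 kcal/mol; the value computed at B3LYP-D3(BJ)/def2-TZVP is 42.7 kcal/mol; 0.2 kcal/mol apart, inside the margin.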